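In `C[c:7]1[n:9][n:1][cH:8][n:11][n:4]1.C[C:5](C(F)(F)F)=[CH2:10]>>C[C@@:7]12[N:9]=[N:1][C@@H:8]([N:11]=[N:4]1)[C@:5](C)(C(F)(F)F)[CH2:10]2`, the azine carbon C7 carries a methyl group and the azine carbon C8 carries a hydrogen, while the alkene joins C5, which carries a methyl group and a trifluoromethyl group, to the methylene end C10. The step drawn here, read from left to right, is a Diels-Alder reaction of an azine with an alkene. The azine `C[c:7]1[n:9][n:1][cH:8][n:11][n:4]1` is a six-membered ring of four nitrogen atoms and two carbon atoms. C7 and C8 stand opposite each other in this ring, separated on one side by N9 and N1 and on the other side by N4 and N11. None of the four nitrogen atoms carries a substituent. The alkene `[CH2:10]=[C:5](C)C(F)(F)F` has its double bond between C5 and C10; C10 carries two hydrogens, and C5 carries none. Two bonds form, and both join the azine to the alkene. C7-C10 forms between the methyl-bearing ring carbon and the methylene end. C8-C5 forms between the hydrogen-bearing ring carbon and the alkene carbon with the two substituents. The alkene bond C10-C5 drops to a single bond. In the azine ring, each of C7-N9, C7-N4, N1-C8 and N11-C8 drops to a single bond. Each of N9-N1 and N4-N11 rises to a double bond. The product `C[C@@:5]1(C(F)(F)F)[CH2:10][C@:7]2(C)[N:9]=[N:1][C@H:8]1[N:11]=[N:4]2` is bicyclic: C7 and C8 are its bridgeheads, and three bridges span them, one of N9 and N1, one of N4 and N11, and a new one of C10 and C5. C7 and C5 now each have four bonds to atoms other than hydrogen, C8 keeps its hydrogen, and C10 keeps its two hydrogens. B3LYP-D3(BJ)/def2-SVP for energies, geometries and harmonic frequencies alike, ideal gases at 298.15 K and 1 atm each; in this class two molecules meet at the saddle point, and barriers count from the separated molecules. A Gibbs free energy of activation adds to the electronic barrier the changes in zero-point energy, thermal enthalpy and, times minus the temperature, entropy. The barrier goes from 12.0 kcal/mol in electronic energy to 29.4 kcal/mol in free energy: by +17.4 kcal/mol. The entropy term alone comes to +16.7 kcal/mol: at the saddle point two molecules move as one unit, and free motion has turned into vibration. 223 reactions of the class are counted: their median correction is +16.0 kcal/mol, and four of five run from +15.1 kcal/mol to +17.0 kcal/mol; here it lies over that range. For a further reaction of the class: its electronic barrier plus 16.0 kcal/mol, margin 1.0 kcal/mol: enough in at least four of five counted reactions. For this reaction the sum is 28.0 kcal/mol, the computed barrier 29.4 kcal/mol: a gap of 1.4 kcal/mol, outside the margin.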